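Which bonds have to be made and broken in `[CH3:8][OH:6].C[C:9](C)=[N:3]c1ccccc1Cl>>[CH2:8]=[O:6].C[CH:9](C)[NH:3]c1ccccc1Cl`?

The step drawn here, read from left to right, is an uncatalysed transfer of two hydrogens from an alcohol to an imine.

Two bonds form, H8-C9 and H6-N3. Two bonds break, H8-C8 and O6-H6. H8 passes from C8 to C9, and H6 passes from O6 to N3.

What are the two molecules on the left? `[CH3:8][OH:6]` is methanol: C8 carries three hydrogens, H8 among them, and is joined to O6, which carries H6. `C[C:9](C)=[N:3]c1ccccc1Cl` is the imine, with C9 double-bonded to N3. C9 carries two methyl groups. N3 carries a benzene ring, and that ring has a chlorine on the carbon next to the one bonded to N3.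

What are the two molecules on the right? `[CH2:8]=[O:6]` is formaldehyde. C8-O6 rises to a double bond; C8 has two hydrogens, and O6 has none. `C[CH:9](C)[NH:3]c1ccccc1Cl` is the amine. C9-N3 drops to a single bond. C9 now has four neighbours: the former H8, N3 and two methyl carbons. N3 has three: the former H6, C9 and a ring carbon.

Does any molecule carry a formal charge? All four are neutral as drawn.

One set of geometries, optimised at B3LYP-D3(BJ)/def2-SVP, serves both levels; reaction energies are differences between the separate, relaxed molecules of the two sides; the comparison is of electronic energies in the gas phase. From B3LYP-D3(BJ)/def2-SVP to ωB97M-V/def2-TZVP this step's reaction energy goes from -3.5 kcal/mol to -0.8 kcal/mol, a shift of +2.7 kcal/mol. For this class (168 counted steps), shifts run from +0.2 kcal/mol to +2.8 kcal/mol in eight cases of ten, with a median of +1.7 kcal/mol; this step, one of those counted, lies inside that span. On a further step of the class, the reaction energy at ωB97M-V/def2-TZVP is estimated as the one at B3LYP-D3(BJ)/def2-SVP plus 1.7 kcal/mol, usually to within 1.5 kcal/mol (how far the span above reaches from its median); what the margin covers is the shift's spread among the counted steps, not the error of either level. This step by the rule: -3.5 kcal/mol plus 1.7 kcal/mol comes to -1.8 kcal/mol, against -0.8 kcal/mol at ωB97M-V/def2-TZVP, 1.0 kcal/mol away, inside the margin.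

How often such an estimate holds was counted on some computed cases of the class; for further cases it may hold less often.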